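Study notes on this step, starting from what sits at the reacting atoms: `COC[C:3](/[CH:2]=[CH:4]\[CH:5]=[CH2:1])=[C:7]=O>>COC[C:3]1=[CH:2][CH:4]=[CH:5][CH2:1][C:7]1=O`. The step drawn here, read from left to right, is a six-electron ring closure of a dienylketene to a cyclohexa-2,4-dienone. On the left, C7 is the ketene carbon: it carries no hydrogen and has double bonds to the oxygen and to C3. C3 has no hydrogen either and holds two carbon substituents, the methoxymethyl group and the dienyl chain that starts at C2. Along that chain, C2 is double-bonded to C4, C4 is single-bonded to C5, and C5 is double-bonded to C1. C1 is the methylene end of the chain, and C2, C4 and C5 carry one hydrogen each. On the right stands a six-membered all-carbon ring made of C3, C2, C4, C5, C1 and C7. New on the product side is C7-C1, the one bond that forms. No bond is gone outright from the drawing. C7-C3, C2-C4 and C5-C1 each drop to a single bond, and C3-C2 and C4-C5 each rise to a double bond. In the product, C7 is a ring ketone carbon with C3 and the ring methylene C1 as its neighbours. The geometries come from B3LYP-D3(BJ)/def2-SVP and stay the same at both levels; all energies are electronic energies in the gas phase; a reaction energy is the difference between the reactant and the product, each at its lowest located minimum. This step's reaction energy is -29.2 kcal/mol at B3LYP-D3(BJ)/def2-SVP and -25.9 kcal/mol at B3LYP-D3(BJ)/def2-TZVP; the shift is +3.3 kcal/mol. In this class, with 127 steps counted, the median shift is +3.3 kcal/mol, with eight of ten between +2.5 kcal/mol and +4.2 kcal/mol; this step is among those counted and lies inside that span. For a further step in this class, add 3.3 kcal/mol to its reaction energy at B3LYP-D3(BJ)/def2-SVP to estimate the one at B3LYP-D3(BJ)/def2-TZVP, allowing 0.9 kcal/mol, as far as that span reaches from the median; what the margin covers is the shift's spread among the counted steps, not the error of either level. On this step -29.2 kcal/mol plus 3.3 kcal/mol gives -25.9 kcal/mol, which is the value computed at B3LYP-D3(BJ)/def2-TZVP to the tenth.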